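Which groups sit at the reacting atoms of `CC(C)(Br)[CH:5]=[O+:9][BH3-:7]>>CC(C)(Br)[CH2:5][O:9][BH2:7]`? C5 carries one hydrogen and a neighbouring carbon that bears a bromine atom and two methyl groups. O9 joins C5 to B7, and B7 carries three hydrogens, H7 among them.

The step drawn here, read from left to right, is a hydride shift from boron to carbon in the Lewis adduct of a borane and a carbonyl compound.

Where do the formal charges stand in the reactant? O9 has the plus charge and B7 the minus charge, with a double bond between C5 and O9. The whole molecule is neutral.

Which bonds change between the named atoms? H7 passes from B7 to C5: the H7-C5 bond forms and the B7-H7 bond breaks. C5-O9 drops to a single bond.

What does the product look like as drawn? It has no formal charges; C5 carries two hydrogens, and B7 carries two hydrogens beside O9.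

The geometries are those optimised in the gas phase, and a solvent model enters by single-point energies on them; the level is B3LYP-D3(BJ)/def2-SVP throughout, and the kind of energy is electronic; as its zero a barrier has the reactant at its lowest located minimum. The barrier of this step is 17.9 kcal/mol in a conductor-like polarizable continuum model of acetonitrile, 18.2 kcal/mol in the SMD (solvation model based on density) continuum model of acetonitrile; the shift with the change of model is +0.3 kcal/mol. In the class as counted, 257 steps, the shifts centre on a median of +0.6 kcal/mol, with eight of ten inside +0.3 kcal/mol to +0.8 kcal/mol; this step is one of the counted; it lies at the lower edge of that span. As for a further step of this class, the barrier in the conductor-like model of acetonitrile plus 0.6 kcal/mol serves as the estimate of the one in the SMD model of acetonitrile, the margin being 0.3 kcal/mol (so far does the span reach from its median); the margin tells how well the one model's barrier can stand in for the other's, nothing on either model's accuracy. Carried out on this step, the rule gives 17.9 kcal/mol plus 0.6 kcal/mol, that is 18.5 kcal/mol; computed in the SMD model of acetonitrile, the barrier is 18.2 kcal/mol, so that 0.3 kcal/mol lies between the two, inside the margin; the barrier in the conductor-like model of acetonitrile, left as it is, lies just as far from the value computed in the SMD model of acetonitrile, 0.3 kcal/mol.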